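In `O=c1o[cH:8][cH:5][c:9](-c2ccccc2)[cH:1]1.OC[C:2]#[CH:6]>>O=C1O[C@H:8]2[CH:5]=[C:9](c3ccccc3)[C@@H:1]1[CH:6]=[C:2]2CO`, the pyrone ring joins its oxygen to C8 and its carbonyl carbon to C1, with the phenyl group on C9, the neighbour of C1; on the alkyne, C2 bears the hydroxymethyl group and C6 a hydrogen. Two new bonds form, C1-C6 and C8-C2. As drawn, from left to right, this step is a Diels-Alder reaction of a 2-pyrone with an alkyne.

From these structures one would expect the pyrone to surrender part of its delocalization energy at the saddle point, and that should make the barrier higher than for an ordinary open-chain partner. The forecaster reasoned that the hydroxymethyl group would leave the alkyne only weakly activated. It expected the short and stiff triple bond to be a poorer partner than an alkene. For the energy of reaction, one would expect two pi bonds turning into two sigma bonds to release much energy. The forecaster argued that the lost delocalization and the bridging lactone of the bicyclic product would eat into that gain. It concluded that the step would be clearly downhill and short of dramatically exothermic.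

How high is the climb? What follows is electronic energy at ωB97M-V/def2-TZVP on geometries from B3LYP-D3(BJ)/def2-SVP in the gas phase wherever nothing else is named, with each barrier counted from the separated molecules. The calculation finds a barrier in electronic energy above the separated molecules at ωB97M-V/def2-TZVP//B3LYP-D3(BJ)/def2-SVP in the gas phase that comes to 21.4 kcal/mol. On the height of the climb: the blind forecast of 30.0 kcal/mol for the barrier in electronic energy above the separated molecules at ωB97M-V/def2-TZVP//B3LYP-D3(BJ)/def2-SVP in the gas phase came out 8.6 kcal/mol too high.

The same saddle point takes another number once the zero moves. Two partners can be counted from their separated molecules or from the complex that they form at the reactant end of the path. The second zero gives a barrier in electronic energy above the complex of the two partners at ωB97M-V/def2-TZVP//B3LYP-D3(BJ)/def2-SVP in the gas phase that comes to 30.9 kcal/mol. The distance between the two zeros can also be read on the geometries' own level. Counted from the complex of the two partners the barrier in electronic energy at B3LYP-D3(BJ)/def2-SVP in the gas phase is 12.3 kcal/mol higher than counted from the separated molecules. Keep basis-set superposition in mind: with a double-zeta basis, partners that sit close use each other's basis functions, so the complex and the saddle point both come out a few kcal/mol too low relative to the separated molecules.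

The geometries stay fixed in the next comparison, and only the level of the energy changes. With the saddle point and the minima on both sides kept as optimised at B3LYP-D3(BJ)/def2-SVP, the barrier in electronic energy above the separated molecules in the gas phase comes to 16.0 kcal/mol at B3LYP-D3(BJ)/def2-SVP, 20.6 kcal/mol at B3LYP-D3(BJ)/def2-TZVP, 17.8 kcal/mol at M06-2X/6-31G(d), 22.9 kcal/mol at ωB97X-D/6-311+G(d,p) and 21.4 kcal/mol at ωB97M-V/def2-TZVP. Each shift is then taken against the level of the geometries. Going from B3LYP-D3(BJ)/def2-SVP to B3LYP-D3(BJ)/def2-TZVP//B3LYP-D3(BJ)/def2-SVP, in electronic energy in the gas phase, raises the barrier, counted from the separated molecules, by 4.6 kcal/mol. In the same comparison, going from B3LYP-D3(BJ)/def2-SVP to M06-2X/6-31G(d)//B3LYP-D3(BJ)/def2-SVP, in electronic energy in the gas phase, raises the barrier, counted from the separated molecules, by 1.8 kcal/mol. Next comes the remaining case: going from B3LYP-D3(BJ)/def2-SVP to ωB97X-D/6-311+G(d,p)//B3LYP-D3(BJ)/def2-SVP, in electronic energy in the gas phase, raises the barrier, counted from the separated molecules, by 6.9 kcal/mol.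

The step ends in the bicyclic product `O=C1O[C@H]2C=C(c3ccccc3)[C@@H]1C=C2CO`. The path has a reaction energy of -32.0 kcal/mol in electronic energy between the minima at the two ends of the path at ωB97M-V/def2-TZVP//B3LYP-D3(BJ)/def2-SVP in the gas phase. The geometry optimisation has a reaction energy of -28.4 kcal/mol in electronic energy between the minima at the two ends of the path at B3LYP-D3(BJ)/def2-SVP in the gas phase. The two sides have a reaction energy of -41.8 kcal/mol in electronic energy between the separate, relaxed molecules of the two sides at ωB97M-V/def2-TZVP//B3LYP-D3(BJ)/def2-SVP in the gas phase. The blind forecast of -20.0 kcal/mol for the reaction energy in electronic energy between the separate, relaxed molecules of the two sides at ωB97M-V/def2-TZVP//B3LYP-D3(BJ)/def2-SVP in the gas phase came out 21.8 kcal/mol too high.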